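`C[CH:9](O)/[CH:7]=[N:3]\[CH2:2]N`

Let us take stock of the bonds, you and I. C9-H2 forms; C9-C7 breaks; C2-H2 breaks. That is the whole ledger of bonds made and broken, and you can read it off the labelled reaction `C[CH:9](O)/[CH:7]=[N:3]\[CH2:2]N>>C[CH2:9]O.N[CH:2]=[N+:3]=[CH-:7]`.

Look at the reactant `C[CH:9](O)/[CH:7]=[N:3]\[CH2:2]N`. C9 carries a methyl group and a hydroxyl group and is joined to C7. C7 is doubly bonded to N3, and N3 is joined to C2, which bears an amino group and H2. What leaves? C9 takes H2 with it and departs as `CCO`. What stays? The chain from C7 through N3 to C2, drawn as `[CH-:7]=[N+:3]=[CH:2]N`, with a formal positive charge on N3 and a formal negative charge on C7. One molecule goes in and two fragments come out.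

Now for the energies, and you need a convention for them: unless something else is named, an energy here is an electronic energy at B3LYP-D3(BJ)/def2-SVP in the gas phase, and a barrier is counted from the minimum at the reactant end of the path. The saddle point and the minima on both sides were optimised at B3LYP-D3(BJ)/def2-SVP, and every other level named below is a single point on those structures.

Here are the questions to keep open. How high is the barrier for this step? What does the dispersion term do to it? What does each of the two other levels do to it?

Begin with the dispersion term: at B3LYP-D3(BJ)/def2-SVP, in electronic energy, the D3(BJ) dispersion term moves the barrier, counted from the minimum at the reactant end of the path, by 0.1 kcal/mol, which counts as about the same.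

Now turn to the two remaining levels. For the one, in electronic energy in the gas phase, the change from B3LYP-D3(BJ)/def2-SVP to M06-2X/def2-TZVP//B3LYP-D3(BJ)/def2-SVP raises the barrier, counted from the minimum at the reactant end of the path, by 10.1 kcal/mol. For the other, in electronic energy in the gas phase, the change from B3LYP-D3(BJ)/def2-SVP to ωB97M-V/def2-TZVP//B3LYP-D3(BJ)/def2-SVP raises the barrier, counted from the minimum at the reactant end of the path, by 9.5 kcal/mol.

With the shifts in hand, you can now meet the barriers themselves, in the same order of levels. For this saddle point, keeping the structures of the saddle point and of the minima on both sides as B3LYP-D3(BJ)/def2-SVP gave them, the barrier in electronic energy above the minimum at the reactant end of the path in the gas phase is 81.4 kcal/mol at B3LYP-D3(BJ)/def2-SVP, 81.5 kcal/mol at B3LYP/def2-SVP, 91.5 kcal/mol at M06-2X/def2-TZVP and 90.9 kcal/mol at ωB97M-V/def2-TZVP.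

And where do the two fragments lie relative to the reactant? At the geometry's own level the computed answer is a reaction energy in electronic energy between the minima at the two ends of the path at B3LYP-D3(BJ)/def2-SVP in the gas phase that comes to 33.3 kcal/mol. The single point that leaves out the dispersion term yields a reaction energy in electronic energy between the minima at the two ends of the path at B3LYP/def2-SVP//B3LYP-D3(BJ)/def2-SVP in the gas phase that comes to 32.1 kcal/mol. Then comes a reaction energy in electronic energy between the minima at the two ends of the path at M06-2X/def2-TZVP//B3LYP-D3(BJ)/def2-SVP in the gas phase that comes to 38.7 kcal/mol. The remaining single point supplies a reaction energy in electronic energy between the minima at the two ends of the path at ωB97M-V/def2-TZVP//B3LYP-D3(BJ)/def2-SVP in the gas phase that comes to 39.6 kcal/mol.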